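How far along its path does the saddle point of this step lie, and where does that stand among steps of its own kind?

Let us begin at the reactant end of the path, where no bond has started to change, and read the step as drawn: `c1ccc([N+:2](=[CH2:7])[O-:4])cc1.NC(=O)[CH:5]=[CH2:3]>>NC(=O)[C@@H:5]1[CH2:7][N:2](c2ccccc2)[O:4][CH2:3]1`. As drawn, from left to right, this step is a 1,3-dipolar cycloaddition of a nitrone to an alkene.

Take the nitrone on its own, `c1ccc([N+:2](=[CH2:7])[O-:4])cc1`. Its carbon C7 is a methylene end with two hydrogens, joined by a double bond to N2. N2 bears the formal positive charge. It also holds O4, which bears the formal negative charge, and a phenyl group. The chain C7, N2, O4 is the part of this molecule that reacts, and the phenyl group stands on the middle atom of that chain.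

Now the alkene, `NC(=O)[CH:5]=[CH2:3]`. Its double bond lies between C5 and C3. C3 is a methylene end with two hydrogens and no other group. C5 carries one hydrogen and the amide group, attached through the carbonyl carbon, and the amide nitrogen carries two hydrogens. Of the two alkene carbons, then, C5 alone bears a substituent.

Read across to the product, `NC(=O)[C@@H:5]1[CH2:7][N:2](c2ccccc2)[O:4][CH2:3]1`. C7-C5 forms, joining the methylene end of the nitrone to the amide-bearing carbon of the alkene. O4-C3 forms, joining the nitrone oxygen to the methylene end of the alkene. C7-N2 drops to a single bond, and C5-C3 drops to a single bond. The formal charges on N2 and O4 are gone from the product as drawn. Walking round its new ring gives C5, C7, N2, O4, C3 and back to C5: a five-membered ring of three carbons, one nitrogen and one oxygen. The phenyl group stays on N2, and the amide group stays on C5, which is drawn with a defined configuration.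

Between the two ends of the path lies the saddle point, which is endo, with the amide carbonyl group s-cis to the reacting C5-C3 double bond, and there the reacting atoms form a ring of five atoms. How far have C7-C5 and O4-C3 come at that point?

How far a bond has come means the share that it has made of its change in Wiberg bond order between the path's two ends; energies are electronic, at B3LYP-D3(BJ)/def2-SVP, in the gas phase, counted from the complex of the two partners. The step has a barrier of 7.5 kcal/mol and a reaction energy of -26.7 kcal/mol. The saddle point has C7-C5 at 2.25 Å (bond order 0.34) and O4-C3 at 2.02 Å (bond order 0.39). There the two forming bonds have come 36% of their way on the mean; in its class, 415 steps computed alike, the median is 39% and eight of ten lie between 30% and 42%: this step lies inside that span. Up to a reaction energy of -20.9 kcal/mol, their median, these steps make up the more downhill half, with saddle points at a median of 37%; the other half at 41%: in this class the bonds have come less far at the saddle points of the more downhill steps; this step is of the more downhill half. From class to class: of the 87 classes computed alike, the third whose median reaction energies are the most downhill (-107.9 kcal/mol to -31.5 kcal/mol) has its classes' saddle points at a median of 27%, the middle third 39%, the third at the uphill end (-9.5 kcal/mol to +39.7 kcal/mol) 51%; this step's class, at -20.9 kcal/mol, is of the middle third; for related steps textbooks know this direction, the more downhill the earlier the saddle point, as the Hammond postulate.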